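I begin with the drawings. The cyanomethyl member is `N#CC[C:3]1=[CH:6][C@@H:9](c2ccccc2)[N:2]=[N:4][CH2:1]1` and the acetyl member is `CC(=O)[C:3]1=[CH:6][C@H:9](c2ccccc2)[N:2]=[N:4][CH2:1]1`. Each drawing shows a six-membered ring. C9 carries the phenyl group and is bonded to N2. C1 is a methylene end bonded to N4. C3 carries the group that varies. C3 is bonded to C1 and joined to C6 by the ring double bond.

The step as drawn is `N#CC[C:3]1=[CH:6][C@@H:9](c2ccccc2)[N:2]=[N:4][CH2:1]1>>N#CC[C:3](/[CH:6]=[CH:9]/c1ccccc1)=[CH2:1].[N:2]#[N:4]`. C1-N4 breaks. C9-N2 breaks. Dinitrogen leaves. N2-N4 rises to a triple bond. C3-C1 rises to a double bond. C9-C6 rises to a double bond. C6-C3 drops to a single bond.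

I fix the place of the change. The group stands on C3, next to C1, the carbon that breaks away from N4. In the cyanomethyl member a saturated methylene separates the cyano group from C3. In the acetyl member the carbonyl carbon is bonded to C3 directly.

I turn to what a blind forecaster would say. The forecaster reasoned that the acetyl carbonyl would stay conjugated through the whole reaction. It expected the carbonyl to stabilise the transition state more than the starting ring. The forecaster thought the cyano group could act only through a weak inductive pull. The forecaster expected the acetyl member to have the lower barrier, and it guessed a size for the gap.

Barriers are counted from the reactant at its lowest located minimum; unless something else is named they are given in electronic energy, in the gas phase, at ωB97M-V/def2-TZVP//B3LYP-D3(BJ)/def2-SVP. The blind forecast that the acetyl member would have the lower barrier holds: the barrier in electronic energy above the reactant at its lowest located minimum at ωB97M-V/def2-TZVP//B3LYP-D3(BJ)/def2-SVP in the gas phase for the cyanomethyl member, 10.9 kcal/mol, is higher than that for the acetyl member, 8.1 kcal/mol. The size of the gap comes next: the blind forecast of 1.5 kcal/mol for the gap by which the acetyl member would lie below the other, both barriers taken in electronic energy above the reactant at its lowest located minimum at ωB97M-V/def2-TZVP//B3LYP-D3(BJ)/def2-SVP in the gas phase, came out 1.3 kcal/mol too small, which counts as a hit. I write the difference down once: the barrier in electronic energy above the reactant at its lowest located minimum at ωB97M-V/def2-TZVP//B3LYP-D3(BJ)/def2-SVP in the gas phase of the acetyl member lies 2.8 kcal/mol below that of the cyanomethyl member.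

Now I look at each transition state. Bond orders are Wiberg bond orders in the IAO basis, at B3LYP-D3(BJ)/def2-SVP. The group stands beside C1. I ask about C1-N4 next. The share of its change in bond order that C1-N4 has made at the transition state of the acetyl member, 20%, is smaller than that at the transition state of the cyanomethyl member, 26%. C9-N2 is the other breaking bond, and the mean of the two comes with it. The two members are about the same in the mean share of their change in bond order that the two breaking bonds have made and the share of its change in bond order that C9-N2 has made, all at the transition state.

Where on the path do they stand? The transition state is early in both members. How evenly do the bonds change? The synchronicity at the transition state of the cyanomethyl member, 0.74, is larger than that at the transition state of the acetyl member, 0.66. Where does the step end? The reaction energy in electronic energy between the separate, relaxed molecules of the two sides at ωB97M-V/def2-TZVP//B3LYP-D3(BJ)/def2-SVP in the gas phase for the acetyl member, -37.7 kcal/mol, is higher than that for the cyanomethyl member, -40.3 kcal/mol. How far does the gap hang on the method? The barrier in electronic energy above the reactant at its lowest located minimum at B3LYP-D3(BJ)/def2-SVP in the gas phase for the cyanomethyl member, 7.5 kcal/mol, is higher than that for the acetyl member, 4.7 kcal/mol.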